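As drawn, the reactant `C[C:7]1(O)C[C:4](N)=[C:2](O)[C:6]1=[O:5]` is a five-membered ring. C7 is a quaternary carbon that carries a methyl group and a hydroxyl group; it is bonded on one side to the carbonyl carbon C6 and on the other to the ring methylene. C6 bears the oxygen O5 and is joined to C2, which carries a hydroxyl group. C2 is doubly bonded to C4, the carbon with the amino group, and C4 is joined to the same methylene. In the product `C[C:7]1(O)C[C:4]1(N)[C:2](O)=[C:6]=[O:5]` the ring is a three-membered one made of C7, the methylene and C4, and a chain of C2, C6 and O5 hangs from C4. To get there, C7-C4 forms and C7-C6 breaks. C6-C2 rises to a double bond, and C2-C4 drops to a single bond. C7 thus moves from C6 to C4 while keeping its methyl and hydroxyl groups.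

What would one expect from these structures alone? The forecaster reasoned that a conjugated ring is given up for a small ring and a cumulated chain, and that the amino group would lose its conjugation with the carbonyl group. It reasoned that the groups on C4 and C7 would help the migration somewhat, but it thought that this help would not offset the loss, so a high barrier was expected. The forecaster argued that a product lying above the reactant should give a transition state of product-like geometry. It expected C7-C6 to lengthen before C7-C4 tightens, since the stretching was thought to let C6 begin to straighten toward its final arrangement. A single passage through one transition state, with no intermediate, was expected.

The path can now be followed from the reactant end. Two conventions apply throughout: the level is B3LYP-D3(BJ)/def2-SVP in the gas phase and the energies are given in electronic energy, unless something else is named; a barrier is counted from the minimum at the reactant end of the path, and the bond orders are of Wiberg's kind, in the IAO basis. The place to look at the outset is C7 and its two partners, C6 and C4: at 1% of the stretch of the path in which the bonds change the electronic energy at B3LYP-D3(BJ)/def2-SVP in the gas phase is 45.2 kcal/mol above the minimum at the reactant end of the path, with C7-C4 at 2.20 Å (bond order 0.04), C7-C6 at 1.65 Å (0.85). The same three atoms are worth inspecting again beyond the summit, where at 75% of that stretch the energy is 76.2 kcal/mol, with C7-C4 at 1.77 Å (bond order 0.66), C7-C6 at 2.60 Å (0.06).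

Where does the summit lie between these two points? By the calculation, the transition state comes at 52% of the stretch of the path in which the bonds change. On its position: the blind forecast that the transition state would be late holds: judged by how far the bond changes have come, the transition state is late. As for the sequence of the two bonds to C7, the forecast that C7-C6 would change before C7-C4 along the path has the numbers leaning its way: the bond orders put C7-C6 ahead, though the lead is not wide enough on every measure for a firm call. The forecast that the path would run in one stage holds: the path runs in one stage.

How high is the summit? The path's own answer is a barrier of 80.5 kcal/mol in electronic energy above the minimum at the reactant end of the path at B3LYP-D3(BJ)/def2-SVP in the gas phase. A single-point evaluation on the same geometries yields a barrier of 85.4 kcal/mol in electronic energy above the minimum at the reactant end of the path at ωB97M-V/def2-TZVP//B3LYP-D3(BJ)/def2-SVP in the gas phase. Concerning the height, the blind forecast of 55.0 kcal/mol for the barrier in electronic energy above the minimum at the reactant end of the path at B3LYP-D3(BJ)/def2-SVP in the gas phase came out 25.5 kcal/mol too low.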